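`N#Cc1cccc([S@@:4]([CH2:3][CH:9]=[CH2:1])=[O:7])c1`

Notes to self on this allyl aryl sulfoxide. Reading the drawing first: S4 carries O7, an aryl ring with a cyano group meta to sulfur, and an allyl chain attached through its methylene carbon C3. C3 is joined to C9, and C9 is double-bonded to the terminal carbon C1. The allyl chain carries no other substituent.

As drawn: `N#Cc1cccc([S@@:4]([CH2:3][CH:9]=[CH2:1])=[O:7])c1>>N#Cc1cccc([S:4][O:7][CH2:1][CH:9]=[CH2:3])c1`.

The step drawn here, read from left to right, is a [2,3]-sigmatropic rearrangement of an allylic sulfoxide or selenoxide (the Mislow-Evans type).

C1-O7 forms and C3-S4 breaks. C9-C3 rises to a double bond, C1-C9 drops to a single bond, and S4-O7 drops to a single bond. At the transition state the reacting atoms form a ring of five atoms.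

How high is the climb, and where does the step end? The forecaster pictured bonding spread over the whole array of reacting atoms. It reasoned that no charge would localise on one atom. The forecaster expected a barrier typical of such a shift, with some sulfur-oxygen double bonding lost at the saddle point. The forecaster argued that the sulfoxide should have a strong polarised sulfur-oxygen bond. It reasoned that the product should suffer from a weaker single bond and from lone-pair repulsion. The forecaster concluded that the product should sit above the reactant. It thought the cyano group would narrow that gap slightly without inverting it.

Now the numbers. The level is ωB97M-V/def2-TZVP//B3LYP-D3(BJ)/def2-SVP in the gas phase, the energies are given in electronic energy and a barrier is counted from the reactant at its lowest located minimum, unless something else is named. The calculation arrives at a barrier of 23.4 kcal/mol in electronic energy above the reactant at its lowest located minimum at ωB97M-V/def2-TZVP//B3LYP-D3(BJ)/def2-SVP in the gas phase. The blind forecast of 23.0 kcal/mol for the barrier in electronic energy above the reactant at its lowest located minimum at ωB97M-V/def2-TZVP//B3LYP-D3(BJ)/def2-SVP in the gas phase proved 0.4 kcal/mol too low, which counts as a hit.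

Next, the kind of energy. Adding zero-point energy leaves a barrier of 22.8 kcal/mol in electronic energy with zero-point energy above the reactant at its lowest located minimum at ωB97M-V/def2-TZVP//B3LYP-D3(BJ)/def2-SVP in the gas phase. The enthalpy version is a barrier of 22.4 kcal/mol in enthalpy above the reactant at its lowest located minimum at ωB97M-V/def2-TZVP//B3LYP-D3(BJ)/def2-SVP in the gas phase. The free energy of activation is the free-energy difference between the saddle point and the reactant, the quantity that enters a rate constant. The harmonic treatment yields a barrier of 23.5 kcal/mol in free energy (harmonic, 1 atm) above the reactant at its lowest located minimum at ωB97M-V/def2-TZVP//B3LYP-D3(BJ)/def2-SVP in the gas phase. Changing the standard state yields a barrier of 23.5 kcal/mol in free energy (harmonic, 1 M) above the reactant at its lowest located minimum at ωB97M-V/def2-TZVP//B3LYP-D3(BJ)/def2-SVP in the gas phase. Treating the low modes by Grimme's scheme brings a barrier of 23.3 kcal/mol in free energy (low modes after Grimme, 1 atm) above the reactant at its lowest located minimum at ωB97M-V/def2-TZVP//B3LYP-D3(BJ)/def2-SVP in the gas phase. With that scheme and the other standard state, the figure is a barrier of 23.3 kcal/mol in free energy (low modes after Grimme, 1 M) above the reactant at its lowest located minimum at ωB97M-V/def2-TZVP//B3LYP-D3(BJ)/def2-SVP in the gas phase.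

Now the method. Side by side, on the geometries optimised at B3LYP-D3(BJ)/def2-SVP, the saddle point's and those of the minima on both sides, the barrier in electronic energy above the reactant at its lowest located minimum in the gas phase comes to 11.2 kcal/mol at B3LYP-D3(BJ)/def2-SVP, 17.0 kcal/mol at B3LYP-D3(BJ)/def2-TZVP, 20.3 kcal/mol at PBE0-D3(BJ)/def2-TZVP and 23.4 kcal/mol at ωB97M-V/def2-TZVP. Starting with the basis set, from B3LYP-D3(BJ)/def2-SVP to B3LYP-D3(BJ)/def2-TZVP//B3LYP-D3(BJ)/def2-SVP the barrier, counted from the reactant at its lowest located minimum, rises by 5.8 kcal/mol; both barriers are in electronic energy in the gas phase. Changing the functional as well, from B3LYP-D3(BJ)/def2-SVP to PBE0-D3(BJ)/def2-TZVP//B3LYP-D3(BJ)/def2-SVP the barrier, counted from the reactant at its lowest located minimum, rises by 9.1 kcal/mol; both barriers are in electronic energy in the gas phase.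

Continuum solvent comes last: the barrier, counted from the reactant at its lowest located minimum, rises by 2.5 kcal/mol on the way from the gas phase into a conductor-like polarizable continuum model of acetonitrile, at B3LYP-D3(BJ)/def2-SVP, in electronic energy. The second model of that solvent reads differently: the barrier, counted from the reactant at its lowest located minimum, rises by 1.8 kcal/mol on the way from the gas phase into the SMD (solvation model based on density) continuum model of acetonitrile, at B3LYP-D3(BJ)/def2-SVP, in electronic energy. Toluene next: the barrier, counted from the reactant at its lowest located minimum, rises by 1.3 kcal/mol on the way from the gas phase into a conductor-like polarizable continuum model of toluene, at B3LYP-D3(BJ)/def2-SVP, in electronic energy. Finally, the barrier, counted from the reactant at its lowest located minimum, moves by 0.6 kcal/mol on the way from the gas phase into the SMD (solvation model based on density) continuum model of toluene, at B3LYP-D3(BJ)/def2-SVP, in electronic energy: the two values count as about the same.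

The path ends with a -0.4 kcal/mol reaction energy in electronic energy between the minima at the two ends of the path at ωB97M-V/def2-TZVP//B3LYP-D3(BJ)/def2-SVP in the gas phase. The separate minima have a -0.4 kcal/mol reaction energy in electronic energy between the reactant and the product, each at its lowest located minimum at ωB97M-V/def2-TZVP//B3LYP-D3(BJ)/def2-SVP in the gas phase. The smaller basis shows a -10.3 kcal/mol reaction energy in electronic energy between the minima at the two ends of the path at B3LYP-D3(BJ)/def2-SVP in the gas phase. The blind forecast of 6.0 kcal/mol for the reaction energy in electronic energy between the reactant and the product, each at its lowest located minimum at ωB97M-V/def2-TZVP//B3LYP-D3(BJ)/def2-SVP in the gas phase proved 6.4 kcal/mol too high. In solution an allylic sulfoxide is as a rule more stable than its sulfenate, so that rearrangement usually runs slightly uphill.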